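A fluorophenyl group and a cyclopropyl group sit next to the reacting atoms in this reaction: `Fc1ccccc1[C:4]#[N+:6][S-:3].C1CC1[C:8]#[CH:2]>>Fc1ccccc1-[c:4]1[n:6][s:3][cH:2][c:8]1C1CC1`.

As drawn, from left to right, this step is a 1,3-dipolar cycloaddition of a nitrile sulfide to an alkyne.

What is the nitrile sulfide as drawn? It holds a chain of three atoms, C4, N6 and S3. C4 is joined to N6 by a triple bond, and N6 is joined to S3 by a single bond. N6 bears a formal positive charge and S3 a formal negative charge, so the molecule as a whole is neutral. C4 carries a phenyl ring, and the ring carbon next to the point of attachment bears a fluorine atom.

What does the alkyne bring? Its two reacting carbons, C8 and C2, are joined by a triple bond. C8 carries the cyclopropyl group, a three-membered ring of carbon atoms. C2 is the terminal carbon and carries one hydrogen atom.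

Which bonds change between the labelled atoms? Two bonds form, and both join one molecule to the other: C4-C8 forms between the two carbons that carry the groups, and S3-C2 forms between the sulfur atom and the terminal carbon. As drawn, no bond breaks. C4-N6 and C8-C2 are both triple bonds on the left, and both are ring bonds on the right.

What is new in the product? It holds a five-membered ring of C4, N6, S3, C2 and C8, with nitrogen and sulfur as neighbours. C4 bears the fluorophenyl group, C8 the cyclopropyl group and C2 its hydrogen atom, and the formal charges are gone.

Both barriers count from the separated molecules, at B3LYP-D3(BJ)/def2-SVP in the gas phase, with geometries and harmonic frequencies of that level; in this class two molecules meet at the saddle point.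

The energy that vibrations keep at absolute zero, the zero-point energy, differs between starting point and saddle point: that difference is added.

7.7 kcal/mol in electronic energy, 8.4 kcal/mol with zero-point energy: a correction of +0.7 kcal/mol.

In the 337 reactions counted for this class the median correction is +0.5 kcal/mol, four in five from +0.3 kcal/mol to +0.8 kcal/mol.

For a further reaction of the class: its electronic barrier plus 0.5 kcal/mol, margin 0.3 kcal/mol: enough in at least four of five counted reactions.

7.7 kcal/mol plus 0.5 kcal/mol makes 8.2 kcal/mol; computed: 8.4 kcal/mol; the gap, 0.2 kcal/mol, lies inside the margin.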